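Which groups stand on the reacting atoms in `COC(=O)[C:7]1=[C:1](c2cccc(Cl)c2)[CH2:9][N:3]=[N:2][CH2:8]1>>COC(=O)[C:7]([C:1](c1cccc(Cl)c1)=[CH2:9])=[CH2:8].[N:3]#[N:2]`? You find a methyl ester on C7 and a chlorophenyl group on C1, with the chlorine meta to C1 on the benzene ring. The step drawn here, read from left to right, is a retro-Diels-Alder loss of dinitrogen from a 3,6-dihydropyridazine to a diene.

Now walk round the ring of the reactant with me. How many atoms does it hold? Six: C7, C1, C9, N3, N2 and C8, and from C8 you are back at C7. C7 and C1 share the carbon-carbon double bond of the ring, and neither bears a hydrogen. N3 and N2 share the nitrogen-nitrogen double bond, and neither of them bears a hydrogen either. Between these two pairs stand the methylene carbons: C9 links C1 to N3, and C8 links C7 to N2. Each methylene carbon carries two hydrogens and no other group. The carbonyl carbon of the ester is bonded directly to C7, and a carbon of the benzene ring directly to C1.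

Which bonds break? Two: C9-N3 and C8-N2. These are the two bonds that tie the nitrogen pair to carbon, so N3 and N2 leave as one molecule and the ring is gone. Does any bond form between atoms that were apart? No. The change lies in the bond orders: C9-C1 rises to a double bond, C7-C8 rises to a double bond, and C1-C7 drops to a single bond. N2-N3, a double bond in the ring, is a triple bond in dinitrogen. The new carbon chain is open, with a methylene end at C9 and another at C8, while C1 keeps the chlorophenyl group and C7 the ester.

Gas phase, electronic energies, barriers from the reactant at its lowest located minimum; the geometries come from B3LYP-D3(BJ)/def2-SVP. 10.4 kcal/mol at B3LYP-D3(BJ)/def2-SVP, 12.9 kcal/mol at ωB97M-V/def2-TZVP: this step's barrier moves by +2.5 kcal/mol between the two. In its class, 326 steps computed alike, the same change comes to +3.3 kcal/mol in the median and to between +2.5 kcal/mol and +4.4 kcal/mol in eight of ten: this step lies at the lower edge of that span. What to allow for on a next step of this class computed alike: 1.1 kcal/mol around the barrier at B3LYP-D3(BJ)/def2-SVP with the class's median added, as in eight of ten or more of these steps. For this step the sum is 13.7 kcal/mol and the barrier at ωB97M-V/def2-TZVP 12.9 kcal/mol: 0.8 kcal/mol apart, within the allowance.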